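Take nothing on trust and begin at the reactant end of the path, with the drawing alone: `CC(=O)[N-:8]/[N+:5](C)=[N:7]/C(F)(F)F.Br[C:6]#[CH:2]>>CC(=O)[N:8]1[N:5](C)[N:7](C(F)(F)F)[C:6](Br)=[CH:2]1`. On the left, `CC(=O)[N-:8]/[N+:5](C)=[N:7]/C(F)(F)F` holds a chain of three nitrogens. N8 carries the acetyl group and the formal negative charge. N5, in the middle, carries the methyl group and the formal positive charge, and it is joined to N7 by a double bond as drawn. N7 carries the trifluoromethyl group. The other reactant, `[CH:2]#[C:6]Br`, has a triple bond between C6, which carries the bromine, and C2, which carries the hydrogen. Now read the right side of the arrow atom by atom. N7-C6 is a new bond, and N8-C2 is a new bond. N7-N5 drops to a single bond, and C6-C2 is drawn double where it was drawn triple. The three nitrogens stay linked in their chain. The product as drawn holds a ring of five atoms, and its drawing carries no formal charge.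

As drawn, from left to right, this step is a 1,3-dipolar cycloaddition of an azimine to an alkyne.

A drawing holds neither lengths nor energies. Those belong to the calculation, and its terms have to be stated plainly. The level is B3LYP-D3(BJ)/def2-SVP in the gas phase and the energies are given in electronic energy, unless something else is named; a barrier is counted from the complex of the two partners. The bond orders are of Wiberg's kind, in the IAO basis. The path runs in one stage.

Look at the two pairs of atoms that must meet. What separates N7 from C6, and N8 from C2, at a point on the way up? 26% into the stretch of the path in which the bonds change, the electronic energy at B3LYP-D3(BJ)/def2-SVP in the gas phase stands at 13.0 kcal/mol above the complex of the two partners; N7-C6 is 2.48 Å long (bond order 0.14), N8-C2 is 2.27 Å long (0.18).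

Keep an eye on N7 and N8, the two ends of the nitrogen chain. Where does the transition state lie? The transition state lies at 40% of the stretch of the path in which the bonds change.

How high does that saddle point stand? The calculation gives a barrier of 14.6 kcal/mol in electronic energy above the complex of the two partners at B3LYP-D3(BJ)/def2-SVP in the gas phase. Beside it stands a barrier of 19.5 kcal/mol in electronic energy above the complex of the two partners at ωB97M-V/def2-TZVP//B3LYP-D3(BJ)/def2-SVP in the gas phase.

A position along the path is one measure, and a sceptic asks for another. How much of their change in bond order do N7-C6 and N8-C2 show at that saddle point, taken as a pair? The two forming bonds have made 28% of their change in bond order at the transition state, on average: by that measure (under 40% early, over 60% late) it is early; where it lies on the way, in per cent of the stretch, is another measure.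

Turn back to the same two bonds on the far side of the saddle point. What has become of N7-C6 and N8-C2 at the next point to inspect? 97% into the stretch of the path in which the bonds change, the electronic energy at B3LYP-D3(BJ)/def2-SVP in the gas phase stands at 33.0 kcal/mol below the complex of the two partners; N7-C6 is 1.62 Å long (bond order 0.90), N8-C2 is 1.47 Å long (1.03).

Note that the point at 97% of that stretch is not the path's end: its energy stands 29.7 kcal/mol above the minimum at the product end of the path. The step comes with a reaction energy of -62.7 kcal/mol in electronic energy between the minima at the two ends of the path at B3LYP-D3(BJ)/def2-SVP in the gas phase.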